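Two bonds have to be made in `Fc1ccc([C:7]#[N+:1][S-:9])cc1.CS[CH:3]=[CH2:8]>>CS[C@H:3]1[C:7](c2ccc(F)cc2)=[N:1][S:9][CH2:8]1`: C7-C3 and S9-C8. No bond is drawn as breaking outright, but C3-C8 drops to a single bond, and C7-N1, drawn triple on the left, is drawn double on the right. As drawn, from left to right, this step is a 1,3-dipolar cycloaddition of a nitrile sulfide to an alkene.

Read atom by atom, the nitrile sulfide partner is a chain of three atoms, C7, N1 and S9, in that sequence. N1 bears the formal positive charge, S9 the formal negative charge, and C7 carries a para-fluorophenyl ring. The other partner has a carbon-carbon double bond between C3 and C8: C3 carries the methylthio group and C8 is a methylene end. The two ends of the chain take up the new bonds: C7 meets C3, the carbon that bears the methylthio group, and S9 meets the methylene end C8.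

The product holds a five-membered ring that contains one nitrogen and one sulfur, and these two stand next to each other. Around that ring the drawn sequence runs C3, C7, N1, S9, C8 and back to C3. C7 keeps the aryl group and carries a double bond to N1, while C3 keeps the methylthio group and is a stereocentre. The formal charges of the left side are gone from the drawing.

The place of the transition state on the path and its height are matters for the calculation. The level is B3LYP-D3(BJ)/def2-SVP in the gas phase and the energies are given in electronic energy, unless something else is named; a barrier is counted from the complex of the two partners. Bond orders are Wiberg bond orders in the IAO basis and charges are IAO charges.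

Where along the path does the transition state lie? The transition state lies at 42% of the stretch of the path in which the bonds change, and judged by how far the bond changes have come, the transition state is early. The path has a single stage.

How high does the transition state stand? The climb to it comes out as a 15.3 kcal/mol barrier in electronic energy above the complex of the two partners at B3LYP-D3(BJ)/def2-SVP in the gas phase. Right beside that comes an 18.0 kcal/mol barrier in electronic energy above the complex of the two partners at ωB97M-V/def2-TZVP//B3LYP-D3(BJ)/def2-SVP in the gas phase.

What lengths and bond orders do C7-C3 and S9-C8 have on the descent from the saddle point? 50% into the stretch of the path in which the bonds change, the electronic energy at B3LYP-D3(BJ)/def2-SVP in the gas phase stands at 14.4 kcal/mol above the complex of the two partners; C7-C3 is 2.17 Å long (bond order 0.41), S9-C8 is 2.58 Å long (0.41).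

Then the atoms to watch are still C3, C7, C8 and S9. 97% into that stretch the energy stands at -22.0 kcal/mol; C7-C3 is 1.61 Å long (bond order 0.94), S9-C8 is 2.10 Å long (0.89).

At 97% of that stretch the path is not yet at its end: the energy there lies 13.0 kcal/mol above the minimum at the product end of the path. The calculation gives a reaction energy in electronic energy between the minima at the two ends of the path at B3LYP-D3(BJ)/def2-SVP in the gas phase that comes to -35.0 kcal/mol. On the same geometries the more reliable ωB97M-V/def2-TZVP gives this step a reaction energy of -43.8 kcal/mol.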